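The forecaster reasoned that a saturated carbon would have to bridge two atoms at once, with two partial bonds to it. It pictured a four-centre array as the setting for that shift. The forecaster argued that the migrating group would bring no lone pair to help deliver the electrons of the breaking carbon-carbon bond. The forecaster thought that the two methyl groups would steady positive character on the quaternary carbon. It reasoned that the lone pair of the neighbouring nitrogen could push toward the new double bond, but it judged that neither effect would take much off the cost. From this the forecaster concluded that the climb would be costly. The forecaster assumed that breaking and making would each stand near the middle, so it expected a central transition state with both breaking bonds stretched.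

What can be read off the drawing itself? The reactant is `[H]/N=[N:9]\[NH:2][C:3](C)(C)[CH2:5]C`. In it N9 is bonded to N2, N2 to C3, and C3 to C5, the methylene carbon of the ethyl group. The products are `C[C:3](C)=[NH:2]` and `[H]/N=[N:9]\[CH2:5]C`. Between these pictures C5-N9 forms, C3-C5 breaks and N2-N9 breaks, while C3-N2 rises to a double bond. The four reacting atoms make a ring of four at the saddle point.

How stretched is that ring? The geometry of the calculation shows 2.35 Å for C5-N9 and 2.41 Å for C3-C5 and 1.93 Å for N2-N9 at the transition state.

Lengths alone do not say what is left of a bond, and a scale has to be fixed for that: the charges are IAO charges and the bond orders are of Wiberg's kind, in the IAO basis, at B3LYP-D3(BJ)/def2-SVP on the data set's geometries. On that scale the calculation gives a C5-N9 bond order of 0.37 at the transition state and a C3-C5 bond order of 0.34. Beside these the calculation gives an N2-N9 bond order of 0.47 and a C3-N2 bond order of 1.43. What share of its change has each bond made? For the new bond, C5-N9 has made 36% of its change in bond order. For the two breaking bonds, C3-C5 has made 65% of its change in bond order, and N2-N9 has made 59% of its change in bond order. Set against the new bond: at the transition state, C5-N9 is less advanced than C3-C5, and at the transition state, N2-N9 is further along than C5-N9. As an overall figure, on average the three forming and breaking bonds stand at 53% of their change in bond order at the transition state, and the calculation gives a synchronicity of 0.84 at the transition state.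

Where does the charge sit in the ring? The calculation gives C3 with a charge of 0.17 e at the transition state and N2 with a charge of -0.41 e. It gives C5 with a charge of -0.28 e and N9 with a charge of -0.01 e.

How high is the saddle point? Before any energy, the convention has to be known: barriers are counted from the reactant as the data set optimised it on its own; unless something else is named they are given in electronic energy, in the gas phase, at B3LYP-D3/TZVP. The RGD1 data set gives the energies, at B3LYP-D3/TZVP; ours, on the set's geometries, are the bond orders and charges, at B3LYP-D3(BJ)/def2-SVP; the set assigned the saddle point to this reaction with a trained classifier, and it reports no path followed from it at a DFT level. The calculation gives a 75.7 kcal/mol barrier in electronic energy at B3LYP-D3/TZVP in the gas phase (above the reactant as the data set optimised it on its own). For the balance of the two sides it gives a reaction energy of 9.2 kcal/mol in electronic energy at B3LYP-D3/TZVP in the gas phase (between the molecules of the two sides, each as the data set optimised it on its own). For the way back it gives a reverse barrier in electronic energy at B3LYP-D3/TZVP in the gas phase (above the separate products, each as the data set optimised it on its own) that comes to 66.5 kcal/mol.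

Now the verdicts, item by item. On the barrier: the blind forecast of 46.0 kcal/mol for the barrier in electronic energy at B3LYP-D3/TZVP in the gas phase (above the reactant as the data set optimised it on its own) was 29.7 kcal/mol too low. On the carbon-carbon distance: the blind forecast of 2.15 Å for C3-C5 at the transition state was 0.26 Å too short. On the nitrogen-nitrogen distance: the forecast of 1.85 Å for N2-N9 was 0.08 Å too short, which counts as a hit. On the position of the saddle point: the blind forecast that the transition state would be central holds: this is a central transition state.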